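The forecaster could see the two drawn molecules, the list of bonds that change, and the method to be used; it could see no energy, no length and no bond order. Partner A is `CC(=O)[CH:3]=[N+:5]=[N-:8]`, which bears C3, N5 and N8, and partner B is `[CH2:1]=[CH:7]C(N)=O`, which bears C1 and C7. The whole step, with labels, is `CC(=O)[CH:3]=[N+:5]=[N-:8].NC(=O)[CH:7]=[CH2:1]>>CC(=O)[C@@H:3]1[N:5]=[N:8][C@H:7](C(N)=O)[CH2:1]1`. On the drawing, partner A is a diazo compound with an acetyl group next to C3, and partner B is an alkene with a free methylene end, C1, and a primary amide group on C7. C3-C1 forms and N8-C7 forms, so the product is a ring of five atoms with the two nitrogens side by side.

The forecaster reasoned that C3 would be the nucleophilic end of the diazo compound. It thought that the acetyl group would take away some of that push. To the forecaster, the amide group should polarise the alkene and make C1 the electrophilic carbon. From this it expected the carbon-carbon contact to be tight at the transition state. It expected the nitrogen-carbon contact to stay clearly longer, since the forecaster judged the end nitrogen the weaker nucleophile and C7 the weaker electrophile. For the barrier, the forecaster argued that the acetyl group would push it up, and that the matched polarity of the two ends would partly make up for this. It also expected heat to be released, since the forecaster pictured two pi bonds traded for two sigma bonds. The forecaster concluded that long forming bonds and such a release of energy should go with an early transition state.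

Now the geometry of the saddle point, where the reacting atoms form a ring of five atoms. The optimised structure has C3-C1 at 2.12 Å at the transition state. On that carbon-carbon distance, the forecast of 2.22 Å for C3-C1 was 0.10 Å too long, which counts as a hit. The other new contact appears as N8-C7 at 2.32 Å. The forecast of 2.60 Å for N8-C7 was 0.28 Å too long.

For what comes next a convention is needed: by bond order is meant the Wiberg bond order in the IAO basis, by charge the IAO charge, at B3LYP-D3(BJ)/def2-SVP. Counted that way, C3-C1 stands at 42% of its change in bond order at the transition state, and N8-C7 stands at 28% of its change in bond order. Over both, the two forming bonds have made 35% of their change in bond order on average. As to where the saddle point lies on the way, the blind forecast that the transition state would be early holds: this is an early transition state.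

The energies remain, and here what follows is electronic energy at ωB97M-V/def2-TZVP on geometries from B3LYP-D3(BJ)/def2-SVP in the gas phase wherever nothing else is named, with each barrier counted from the separated molecules. The product side comes out with a reaction energy in electronic energy between the separate, relaxed molecules of the two sides at ωB97M-V/def2-TZVP//B3LYP-D3(BJ)/def2-SVP in the gas phase that comes to -33.5 kcal/mol. The geometry method by itself yields a barrier in electronic energy above the separated molecules at B3LYP-D3(BJ)/def2-SVP in the gas phase that comes to 6.9 kcal/mol. The calculation then finds a barrier in electronic energy above the separated molecules at ωB97M-V/def2-TZVP//B3LYP-D3(BJ)/def2-SVP in the gas phase that comes to 11.3 kcal/mol. Regarding this height, the blind forecast of 15.0 kcal/mol for the barrier in electronic energy above the separated molecules at ωB97M-V/def2-TZVP//B3LYP-D3(BJ)/def2-SVP in the gas phase was 3.7 kcal/mol too high.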